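Notes to self on this step, starting from the groups in `N#C/[CH:8]=[CH:7]\[CH:1]=[CH2:3].N#C[C:5]#[CH:4]>>N#C[C@H:8]1[CH:7]=[CH:1][CH2:3][CH:4]=[C:5]1C#N`. A cyano group sits directly on C8, and C8 also bears one hydrogen. At the other end of the chain, C3 is a methylene with two hydrogens. Between them, C7 and C1 bear one hydrogen each. In the alkyne, a cyano group sits directly on C5, while C4 is the terminal carbon and bears one hydrogen. As drawn, from left to right, this step is a Diels-Alder reaction with an alkyne as the dienophile.

The diene is an open chain of four carbons, C8, C7, C1 and C3, with the double bonds C7-C8 and C3-C1 linked through the single bond C1-C7. As drawn, the cyano group on C8 and the C1 carbon stand cis across C7-C8. The alkyne offers the triple bond C4-C5, with a second cyano group attached at C5.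

Two bonds form. C3-C4 links the methylene end of the diene to the hydrogen-bearing carbon of the alkyne, and C8-C5 links the two carbons that carry cyano groups. In the same step, C3-C1 drops to a single bond, C7-C8 drops to a single bond, C1-C7 rises to a double bond, and C4-C5 drops from a triple to a double bond.

New in the product is a six-membered carbon ring with double bonds at C1-C7 and C4-C5. The two cyano groups now stand on neighbouring ring carbons: C8, a stereocentre that also bears a hydrogen, and the alkene carbon C5. C3 remains a methylene, now bonded to C1 and C4.

Counted from the separated molecules: electronic energies, gas phase, geometries from B3LYP-D3(BJ)/def2-SVP throughout. This step's barrier reads 17.3 kcal/mol at B3LYP-D3(BJ)/def2-SVP and 24.2 kcal/mol at ωB97M-V/def2-TZVP, a move by +6.9 kcal/mol. Eight of ten of the 78 steps of its class computed alike show a move between +3.9 kcal/mol and +7.8 kcal/mol, with a median of +5.5 kcal/mol: this step lies inside that span. In eight of ten or more of these steps the class's median, added to the barrier at B3LYP-D3(BJ)/def2-SVP, gave the barrier at ωB97M-V/def2-TZVP to within 2.3 kcal/mol: on a next step of the class computed alike allow for that much. For this step the sum is 22.8 kcal/mol and the barrier at ωB97M-V/def2-TZVP 24.2 kcal/mol: 1.4 kcal/mol apart, within the allowance.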